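Start with the groups in the drawn reaction `CS(=O)(=O)/[CH:4]=[CH:8]/[CH:3]=[CH2:9].C/[CH:7]=[CH:2]\[N+](=O)[O-]>>CS(=O)(=O)[C@H:4]1[CH:8]=[CH:3][CH2:9][C@@H:2]([N+](=O)[O-])[C@H:7]1C`. A methylsulfonyl group sits on C4, at one end of the four-carbon chain, and the other end of that chain, C9, is a methylene end. In the other molecule a nitro group sits on C2 and a methyl group sits on C7.

Which bonds must change to reach the product? C9-C2 forms, and C4-C7 forms. The methylene end thus joins the carbon that carries the nitro group, and the carbon with the methylsulfonyl group joins the carbon with the methyl group. The atoms C4, C8, C3, C9, C2 and C7 make up the six-membered ring of the product, `C[C@@H:7]1[C@H:2]([N+](=O)[O-])[CH2:9][CH:3]=[CH:8][C@@H:4]1S(C)(=O)=O`. In the drawing, C3-C8 rises to a double bond, C9-C3 drops to a single bond, C8-C4 drops to a single bond and C2-C7 drops to a single bond.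

The step drawn here, read from left to right, is a Diels-Alder reaction.

Where do the structures come from? The saddle point and the minima on both sides were optimised at B3LYP-D3(BJ)/def2-SVP, and each further level named below is a single point on those geometries. At the saddle point the reacting atoms form a ring of six atoms, and its shape is endo, with the nitro group as the reference group.

How high is the barrier at the level of the geometries, what is the reaction energy there, and how far do these numbers differ from level to level?

Here the level is B3LYP-D3(BJ)/def2-SVP in the gas phase, energies are told in electronic energy and a barrier is measured from the separated molecules, save where something else is named. The calculation gives a barrier of 8.1 kcal/mol at B3LYP-D3(BJ)/def2-SVP in the gas phase, in electronic energy, above the separated molecules. For the whole step it finds a -49.9 kcal/mol reaction energy at B3LYP-D3(BJ)/def2-SVP in the gas phase, in electronic energy, between the separate, relaxed molecules of the two sides.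

What does the single point at M06-2X/6-31G(d) give? This level has a barrier of 12.0 kcal/mol at M06-2X/6-31G(d)//B3LYP-D3(BJ)/def2-SVP in the gas phase, in electronic energy, above the separated molecules. Its figure for the whole step is a -53.6 kcal/mol reaction energy at M06-2X/6-31G(d)//B3LYP-D3(BJ)/def2-SVP in the gas phase, in electronic energy, between the separate, relaxed molecules of the two sides. Going from B3LYP-D3(BJ)/def2-SVP to M06-2X/6-31G(d)//B3LYP-D3(BJ)/def2-SVP, in electronic energy in the gas phase, raises the barrier, counted from the separated molecules, by 3.9 kcal/mol.

And ωB97M-V/def2-TZVP, on the same structures? Here the step has a barrier of 17.4 kcal/mol at ωB97M-V/def2-TZVP//B3LYP-D3(BJ)/def2-SVP in the gas phase, in electronic energy, above the separated molecules. Between its two ends lies a -48.6 kcal/mol reaction energy at ωB97M-V/def2-TZVP//B3LYP-D3(BJ)/def2-SVP in the gas phase, in electronic energy, between the separate, relaxed molecules of the two sides. Going from B3LYP-D3(BJ)/def2-SVP to ωB97M-V/def2-TZVP//B3LYP-D3(BJ)/def2-SVP, in electronic energy in the gas phase, raises the barrier, counted from the separated molecules, by 9.3 kcal/mol.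

What remains is ωB97X-D/def2-TZVP. This single point yields a barrier of 19.6 kcal/mol at ωB97X-D/def2-TZVP//B3LYP-D3(BJ)/def2-SVP in the gas phase, in electronic energy, above the separated molecules. It places the two ends of the step at a -46.9 kcal/mol reaction energy at ωB97X-D/def2-TZVP//B3LYP-D3(BJ)/def2-SVP in the gas phase, in electronic energy, between the separate, relaxed molecules of the two sides. Going from B3LYP-D3(BJ)/def2-SVP to ωB97X-D/def2-TZVP//B3LYP-D3(BJ)/def2-SVP, in electronic energy in the gas phase, raises the barrier, counted from the separated molecules, by 11.5 kcal/mol.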